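`C[C:6]1=[C:11](C=O)[C@@H:4]2[C:10](=O)[O:5][C@H:8]1[CH:3]=[CH:1]2`

C4-C10 and C8-O5 are the two bonds that have to break in `C[C:6]1=[C:11](C=O)[C@@H:4]2[C:10](=O)[O:5][C@H:8]1[CH:3]=[CH:1]2>>O=[C:10]=[O:5].C[c:6]1[cH:8][cH:3][cH:1][cH:4][c:11]1C=O`, and no bond has to form between atoms that are not yet joined.

The step drawn here, read from left to right, is a retro-Diels-Alder loss of carbon dioxide from the bicyclic adduct of a 2-pyrone and an alkyne.

What is the starting molecule? It is a bicycle with two bridgehead carbons, C4 and C8, each bearing one hydrogen. Three bridges of two atoms join them. One is C1 and C3, linked by a double bond. Another is C11 and C6, also linked by a double bond. The third is the lactone link of C10 and O5, where C10 carries a carbonyl oxygen.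

What sits on the alkene carbons? C6, bonded to C8, bears a methyl group. C11, bonded to C4, bears a formyl group.

What comes away? C10 departs with both its oxygens, and O5-C10 rises to a double bond, giving carbon dioxide.

What is new in the other product? The six-membered carbon ring is now a benzene ring: C4-C1, C4-C11, C3-C8 and C8-C6 gain double-bond character.

In this class one molecule passes through the saddle point; its barriers here are measured from the reactant at its lowest located minimum, at B3LYP-D3(BJ)/def2-SVP, gas phase, on that level's own geometries and harmonic frequencies. The energy that vibrations keep at absolute zero, the zero-point energy, differs between starting point and saddle point: that difference is added to the electronic barrier. In electronic energy the barrier is 16.9 kcal/mol, with zero-point energy 15.0 kcal/mol: this step's correction comes to -1.9 kcal/mol. Counted over 356 of the class's steps, the correction has a median of -1.7 kcal/mol; the middle four fifths reach from -1.9 kcal/mol to -1.5 kcal/mol; the step told here lies at the lower end of that range. Taking 1.7 kcal/mol off the electronic barrier of each of these steps gave the one with zero-point energy to within 0.2 kcal/mol in at least four cases in five: the margin to keep. What the median correction gives here, 15.2 kcal/mol, misses the computed 15.0 kcal/mol by 0.2 kcal/mol: inside the margin.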